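`C/[CH:8]=[N+:2](/C)[O-:1].COCC[C:4]#[CH:9]>>COCC[C:4]1=[CH:9][C@H:8](C)[N:2](C)[O:1]1`

`C/[CH:8]=[N+:2](/C)[O-:1].FC(F)(F)OC[C:4]#[CH:9]>>C[C@H:8]1[N:2](C)[O:1][C:4](COC(F)(F)F)=[CH:9]1`

The two reactions shown share their class: either one, taken from left to right as drawn, is a 1,3-dipolar cycloaddition of a nitrone to an alkyne.

The single change between the two structures lies in the alkyne: the methylene carbon bonded to C4 carries a methoxymethyl group in the methoxymethyl member and a trifluoromethoxy group in the trifluoromethoxy member. On the left-hand side of each reaction stand two separate molecules: the nitrone, with its C8-N2 double bond, a formal positive charge on N2 and a formal negative charge on O1, and the terminal alkyne, with its C9-C4 triple bond, hydrogen on C9 and the substituted chain on C4. On the right-hand side stands one molecule, with a five-membered ring of O1, N2, C8, C9 and C4 and no formal charges. The right-hand side has two bonds that the left-hand side lacks: C8-C9 forms and O1-C4 forms. No bond is lost outright. C8-N2 drops to a single bond, and C9-C4, a triple bond on the left, stands as a double bond in the ring. On each side the changed group sits on that methylene carbon, one atom away from C4 and outside the ring, and it is bonded to none of the atoms whose bonds change.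

The reaction energies compared are electronic ones, from the single level B3LYP-D3(BJ)/def2-SVP; the four numbers rest on the structures optimised in the gas phase; both reaction energies are defined alike: the difference between the separate, relaxed molecules of the two sides, with the left-hand side subtracted; which member has the lower, that is the more negative, reaction energy is said only for differences above 1.0 kcal/mol. In the gas phase the reaction energy of the methoxymethyl member is -49.9 kcal/mol and that of the trifluoromethoxy member -51.0 kcal/mol: the trifluoromethoxy member is lower in reaction energy by 1.1 kcal/mol. In a conductor-like polarizable continuum model of toluene the methoxymethyl member shows a reaction energy of -47.1 kcal/mol, the trifluoromethoxy member one of -47.8 kcal/mol; with a difference of 0.7 kcal/mol no lower member is named. Run the trifluoromethoxy member's reaction forwards and the methoxymethyl member's backwards, on paper: the energy of that exchange is the trifluoromethoxy member's reaction energy less the methoxymethyl member's. The step from the gas phase to the conductor-like model of toluene changes the reaction energy of the methoxymethyl member by +2.8 kcal/mol and that of the trifluoromethoxy member by +3.2 kcal/mol; the difference between the two changes by 0.4 kcal/mol, from -1.1 kcal/mol to -0.7 kcal/mol. The count for this class covers 301 pairs built from 307 reactions: by size, reaction energies shift by 2.9 kcal/mol in the median and differences change by 0.2 kcal/mol; eight in ten differences change by no more than 0.5 kcal/mol; for the 193 pairs that can be ranked in the gas phase, the ranking in the conductor-like model of toluene is the same in 183, reversed in none and too close to call in 10; this pair is part of that count. In the case of one more pair from this class, take the difference in the conductor-like model of toluene to be its value in the gas phase: within 0.5 kcal/mol of that value eight times out of ten; the lower member stays the lower in 183 of 193 pairs that can be ranked; one reaction energy alone shifts by 2.9 kcal/mol in the median, at least double the 0.2 kcal/mol of a difference; the 0.5 kcal/mol reflects how the differences scatter, not how accurate the continuum model is. This pair: a change of 0.4 kcal/mol in the difference, within the 0.5 kcal/mol that covers eight pairs in ten; the ranking that can be given in the gas phase, with the trifluoromethoxy member lower, is too close to call in the conductor-like model of toluene.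

How often such an estimate holds was counted on some computed cases of the class; for further cases it may hold less often.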